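I begin with the moving part: a bond between aromatic rings, with each ring swinging about it. The step, each time, is a biaryl-type turn through the plane. I work through a set of drawings, and I read each one from the axis outward. Behind the energies and structures stands OrbMol v2, a neural network potential.

Compound P comes first: `C1(O[C@@H](CO)CN1c1c[c:7]([c:1](-[c:2]2[c:8](C(C)C)cc(C(C)C)c[cH:3]2)[cH:5]c1)[F:4])=O`. Its axis is C1-C2, and it joins a pair of benzene rings. Of the four atoms beside the axis of compound P, C7 bears a fluorine, C5 bears a hydrogen, C8 bears a branched alkyl carbon and C3 bears a hydrogen. The carbon on C8 belongs to an isopropyl group, and a second isopropyl group sits opposite the axis on the same ring. The other ring carries, opposite the axis, the nitrogen of an oxazolidinone ring with a hydroxymethyl arm. Going through the plane brings C7 of compound P past C3 and C5 past C8.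

Compound Q follows: `C1C[CH:11](C1)[n:12]1nc(-c2nnc([nH]2)S(=O)(=O)C)[cH:13][c:17]1-[c:10]1[c:15](cc(F)c[cH:9]1)[F:16]`. Its axis is C10-C17, and it runs from a benzene ring to a pyrazole ring. Of the four atoms beside the axis of compound Q, C9 bears a hydrogen, C15 bears a fluorine, C13 bears a hydrogen and N12 bears a branched alkyl carbon. The carbon on N12 is C11, a member of a cyclobutane ring. Further along, the pyrazole ring carries a triazole ring with a methylsulfonyl group. In the flat form of compound Q C15 lines up with C13, and C9 with N12.

Compound R closes the set: `[cH:25]1[c:19]([c:21]([F:18])ccc1OC)-[c:20]1[c:24](cc(c[cH:22]1)COc1cc(ccc1)[C@H](C)CC(=O)O)C(C)(C)C`. Its axis is C19-C20, and it again joins a pair of benzene rings. Of the four atoms beside the axis of compound R, C24 bears a branched alkyl carbon, C22 bears a hydrogen, C21 bears a fluorine and C25 bears a hydrogen. The carbon on C24 belongs to a tertiary butyl group. The ring of C19 carries a methoxy group. The ring of C20 carries a benzyl ether, which leads to a further benzene ring with a chain ending in a carboxylic acid. At the transition state C21 of compound R faces C22 and C25 faces C24.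

How do the barriers rank? I follow each axis through the turn before I count any energy. At the saddle point the angle between the two ring planes of compound P comes to 2°; it is about 75° in the form it leaves and about 65° in the form it reaches. At the transition state, where C7 of compound P meets C3, F4···H3 is down to 1.91 Å. The twist of one ring against the other of compound Q moves from about 60° through 1° in the transition state to about 55°. The group joined through N12-C11 of compound Q turns as well. Where C15 of compound Q passes C13, F16···H13 closes to 2.16 Å in the transition structure. The twist of one ring against the other of compound R moves from about 85° through 1° at the transition state to about 85°. At the saddle point, where C21 of compound R meets C22, F18···H22 is down to 1.86 Å.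

Gas-phase electronic energy is meant, counted from the first minimum. I find a saddle point 14.4 kcal/mol above the start for compound P. One starting conformer of each molecule was followed. The end minus the start of compound P is 0.0 kcal/mol, too little to call one the lower. The next drawing gives a 6.5 kcal/mol barrier for compound Q. The step of compound Q ends 1.2 kcal/mol above its start. The last drawing gives a 19.7 kcal/mol barrier for compound R. The end minus the start of compound R comes to 0.4 kcal/mol, and the two count as level. The potential stands in for ωB97M-V with def2-TZVPD. I now hold every figure I need. One saddle point was located in each molecule, and more may exist. I line the barriers up. The barriers rise in the order compound Q, compound P, compound R. I look back at the drawings once again. These molecules differ in more than the groups next to the axis.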